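The forecaster had the structures, the bonds that change, the level, the medium and what was asked. Every number of the calculation stayed hidden from it: energies, distances and charges alike. The drawing it worked from: `C[Se@:1](=[O:5])[CH2:7]/[CH:2]=[CH:6]/C(=O)C(F)(F)F>>C[Se:1][O:5][C@H:6](C(=O)C(F)(F)F)[CH:2]=[CH2:7]`. The step drawn here, read from left to right, is a [2,3]-sigmatropic rearrangement of an allylic sulfoxide or selenoxide (the Mislow-Evans type).

Reading the drawing atom by atom: Se1 carries a methyl group, the oxygen O5 and the methylene carbon C7. C7 is joined to C2, C2 is double-bonded to C6, and C6 bears the trifluoroacetyl group. On the right-hand side O5 sits between Se1 and C6. So C6-O5 forms and C7-Se1 breaks, C2-C7 rises to a double bond, C6-C2 drops to a single bond, and Se1-O5 drops to a single bond. C6 starts as an alkene carbon and ends up bearing O5, the trifluoroacetyl group, C2 and a hydrogen. C7 starts on selenium and ends up as the methylene end of the new double bond. Selenium ends up bonded to its methyl group and O5 alone. At the transition state the reacting atoms form a ring of five atoms.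

The forecaster reasoned that the trifluoroacetyl group would lower the electron density at the alkene. It mistakenly thought that this should make the attack of O5 on C6 harder, and so raise the barrier somewhat; lower electron density in itself favours attack by a nucleophile such as O5. The forecaster argued that the same group should also stabilise negative charge on C6 and, mistakenly, that it should conjugate with the new carbon-oxygen bond, which is a single bond at a carbon that ends up saturated. It thought the bond from selenium to the primary carbon C7 was weak and would break readily. The forecaster concluded that the barrier should lie somewhat above that of the simplest cases.

For the geometry the forecaster expected a roughly symmetric transition state. C7-Se1 should be stretched past its normal length, and C6-O5 should still be long. The forecaster reasoned that a weak carbon-selenium bond and what it took to be a poor electrophilic carbon would put bond breaking somewhat in front of bond formation. It still judged the transition state central.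

The calculation locates a saddle point with a single imaginary frequency of 208i cm-1. C6-O5 makes up 72% of the stretching of the two forming and breaking bonds in the imaginary mode, and C7-Se1 makes up 28% of the stretching of the two forming and breaking bonds in the imaginary mode.

On the new carbon-oxygen bond, the saddle point has C6-O5 at 2.04 Å at the transition state, and the product side of the path has C6-O5 at 1.42 Å at the product end of the path. The blind forecast of 2.05 Å for C6-O5 at the transition state came out 0.01 Å too long, which counts as a hit.

Along the other bond the path opens with C7-Se1 at 2.07 Å at the reactant end of the path and arrives at C7-Se1 at 2.66 Å at the transition state. The forecast of 2.45 Å for C7-Se1 came out 0.21 Å too short.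

Next comes a measure of the bonding itself: by bond order is meant the Wiberg bond order in the IAO basis, by charge the IAO charge, at B3LYP-D3(BJ)/def2-SVP. The saddle point carries a C6-O5 bond order of 0.37 at the transition state and a C7-Se1 bond order of 0.31. The carbon chain shows a C2-C7 bond order of 1.54 and a C6-C2 bond order of 1.36, and the link from selenium to oxygen has an Se1-O5 bond order of 1.16.

The two atoms of that link also carry charges worth noting down. Selenium has a charge of 1.09 e on Se1 at the reactant end of the path and a charge of 0.72 e on Se1 at the transition state. Its oxygen has a charge of -0.84 e on O5 at the reactant end of the path and a charge of -0.67 e on O5 at the transition state.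

How far have the two bonds come? C6-O5 stands at 36% of its change in bond order, while C7-Se1 stands at 59% of its change in bond order. At the transition state, C6-O5 is less advanced than C7-Se1. The two forming and breaking bonds have made 47% of their change in bond order on average at the transition state, and the pair shows a synchronicity of 0.76 at the transition state. The blind forecast that the transition state would be central holds: the saddle point is central.

The energies remain. Unless the sentence names something else, read every energy as free energy (low modes after Grimme, 1 atm) at PBE0-D3(BJ)/def2-TZVP on geometries from B3LYP-D3(BJ)/def2-SVP in the gas phase and every barrier as measured from the minimum at the reactant end of the path. Between the two ends, the calculation has a -2.5 kcal/mol reaction energy in free energy (low modes after Grimme, 1 atm) between the minima at the two ends of the path at PBE0-D3(BJ)/def2-TZVP//B3LYP-D3(BJ)/def2-SVP in the gas phase.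

A pair of continuum checks belongs in these notes as well. Going from the gas phase to the SMD (solvation model based on density) continuum model of toluene at B3LYP-D3(BJ)/def2-SVP, in electronic energy, raises the barrier, counted from the minimum at the reactant end of the path, by 1.9 kcal/mol. Going from the gas phase to the SMD (solvation model based on density) continuum model of acetonitrile at B3LYP-D3(BJ)/def2-SVP, in electronic energy, raises the barrier, counted from the minimum at the reactant end of the path, by 4.1 kcal/mol.

Now the barrier itself: one set of structures, the saddle point and the minima on both sides as optimised at B3LYP-D3(BJ)/def2-SVP, gives a barrier in free energy (low modes after Grimme, 1 atm) above the minimum at the reactant end of the path in the gas phase of 8.6 kcal/mol at B3LYP-D3(BJ)/def2-SVP, 10.1 kcal/mol at B3LYP/6-31G(d), 13.3 kcal/mol at M06-2X/6-31G(d), 18.9 kcal/mol at ωB97X-D/def2-TZVP and 15.3 kcal/mol at PBE0-D3(BJ)/def2-TZVP. The blind forecast of 22.0 kcal/mol for the barrier in free energy (low modes after Grimme, 1 atm) above the minimum at the reactant end of the path at PBE0-D3(BJ)/def2-TZVP//B3LYP-D3(BJ)/def2-SVP in the gas phase came out 6.7 kcal/mol too high.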